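`Fc1ccc([C:2]#[CH:8])cc1.C[S:5][OH:6]`

Start with what sits at the reacting atoms as drawn. C2, the inner alkyne carbon, carries a phenyl ring with fluorine para to the alkyne, and C8, the outer alkyne carbon, carries a single hydrogen of its own. In the other molecule, S5 carries a methyl group and O6, and O6 carries H6. The reaction as drawn: `Fc1ccc([C:2]#[CH:8])cc1.C[S:5][OH:6]>>C[S@:5]([C:2](c1ccc(F)cc1)=[CH2:8])=[O:6]`. The step drawn here, read from left to right, is a syn addition of a sulfenic acid to an alkyne over five centres, giving the vinyl sulfoxide.

So one molecule is a terminal alkyne with a fluorinated aryl group on its inner carbon, and the other is the sulfenic acid with a methyl group on sulfur. Two bonds form and one breaks. O6-H6 breaks, and H6 ends up on the outer alkyne carbon as the new bond C8-H6. The new bond C2-S5 joins sulfur to the carbon that holds the ring. C8-C2 drops to a double bond. In the product, C2 bears the ring, S5 and C8; C8 is a methylene end, with the former H6 next to its own hydrogen; and S5 bears the methyl group, C2 and O6, which is drawn with a double bond to sulfur and has no hydrogen left.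

Harmonic frequencies, geometries and energies all come from B3LYP-D3(BJ)/def2-SVP; ideal gases, 1 atm each, 298.15 K; both barriers are heights above the separated molecules; throughout this class two molecules meet at the saddle point. To reach a free energy of activation the electronic barrier is corrected for zero-point energy, for thermal enthalpy and, through minus the temperature times its change, for entropy. For this step the calculation gives 6.4 kcal/mol in electronic energy and 15.9 kcal/mol in free energy: its correction is +9.5 kcal/mol. At the saddle point the two partners travel and tumble as one body; the free motion that is lost shows in the entropy term, +11.8 kcal/mol by itself. Over 338 counted steps of the class: a median correction of +10.7 kcal/mol, +9.4 kcal/mol to +12.2 kcal/mol for four in five; this step's correction lies inside that range. On a further step of the class add 10.7 kcal/mol to the electronic barrier and keep a margin of 1.5 kcal/mol: that held in at least four of five counted steps. Checked on this step itself: 17.1 kcal/mol from the rule, 15.9 kcal/mol from the calculation, a distance of 1.2 kcal/mol, inside the margin.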